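I start with what the forecaster had. It saw the drawn structures, the list of bonds that change, the method and the medium. It saw no energy, no length, no bond order. I want to walk the same road and then check each stop.

The reactant is `C=[C:2]([OH:5])[N:9](N)[C:6](N)=O`. C2 carries the hydroxyl oxygen O5 and is bonded to N9. N9 is bonded to the carbonyl carbon C6. The products are `N[C:6](=O)[OH:5]` and `C=[C:2]=[N:9]N`. I read the changes off the drawing. C6-O5 forms. N9-C6 breaks. C2-O5 breaks. N9-C2 rises to a double bond. The hydroxyl group moves as a whole from C2 to C6. The reacting atoms C2, O5, C6 and N9 close a ring of four atoms at the transition state.

Now the forecaster's reasoning. The forecaster pictured a four-centre shift that would need strong bending of bond angles. The forecaster judged C6 a poor electrophile, since two nitrogen lone pairs and the carbonyl oxygen should already stabilise it. It reasoned that O5 would be a weak nucleophile, since its lone pair should be spread into the vinyl group. The forecaster thought the bond from N9 to C6 would be costly to break. From these points it expected a high barrier. The forecaster assumed the cumulene product would be high in energy. It concluded that the saddle point should be late, with the old bond at O5 stretched and the new one expected to be fairly short already.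

That is the forecast. I turn to the calculation, geometry before energy.

I begin with the new bond. The optimised saddle point has C6-O5 measuring 1.60 Å at the transition state. For scale, the finished acid shows C6-O5 measuring 1.35 Å at the product end of the path. On this distance, the blind forecast of 1.70 Å for C6-O5 at the transition state came out 0.10 Å too long, which counts as a hit.

Next the bond that lets the oxygen go. In the starting structure I find C2-O5 measuring 1.37 Å at the reactant end of the path. At the top of the path the same bond appears as C2-O5 measuring 1.77 Å at the transition state. The forecast of 1.90 Å for C2-O5 came out 0.13 Å too long, which counts as a hit.

The third bond had no guess attached, but I want it for completeness. The geometry goes from N9-C6 measuring 1.42 Å at the reactant end of the path to N9-C6 measuring 1.93 Å at the transition state.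

Lengths tell me where the atoms are. How far has each bond changed? One convention is needed here: bond orders are Wiberg bond orders in the IAO basis and charges are IAO charges, at B3LYP-D3(BJ)/def2-SVP. The analysis shows C6-O5 with a bond order of 0.62 at the transition state and N9-C6 with a bond order of 0.38. I also note C2-O5 with a bond order of 0.48 and N9-C2 with a bond order of 1.44. In terms of progress, C6-O5 has made 59% of its change in bond order. Then N9-C6 has made 64% of its change in bond order, and C2-O5 has made 53% of its change in bond order. Pooled, on average the three forming and breaking bonds stand at 59% of their change in bond order. As to where the saddle point lies on the path, the blind forecast that the transition state would be late does not hold: the saddle point is central.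

What is the shape of the path? The path has a single stage. For the two bonds at C6, along the path N9-C6 and C6-O5 change together.

Now the energies. The convention: what follows is electronic energy at M06-2X/def2-TZVP on geometries from B3LYP-D3(BJ)/def2-SVP in the gas phase wherever nothing else is named, with each barrier counted from the minimum at the reactant end of the path. The two ends of the path are separated by a reaction energy in electronic energy between the minima at the two ends of the path at M06-2X/def2-TZVP//B3LYP-D3(BJ)/def2-SVP in the gas phase that comes to 13.9 kcal/mol.

What remains is the height of the climb. I check how it depends on the functional. One computed value is a barrier in electronic energy above the minimum at the reactant end of the path at B3LYP-D3(BJ)/def2-SVP in the gas phase that comes to 75.3 kcal/mol. A second is a barrier in electronic energy above the minimum at the reactant end of the path at ωB97M-V/def2-TZVP//B3LYP-D3(BJ)/def2-SVP in the gas phase that comes to 74.2 kcal/mol. The third value is a barrier in electronic energy above the minimum at the reactant end of the path at M06-2X/def2-TZVP//B3LYP-D3(BJ)/def2-SVP in the gas phase that comes to 77.5 kcal/mol. On that height, the blind forecast of 50.0 kcal/mol for the barrier in electronic energy above the minimum at the reactant end of the path at M06-2X/def2-TZVP//B3LYP-D3(BJ)/def2-SVP in the gas phase came out 27.5 kcal/mol too low.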